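Which bonds have to be made and broken in `O=[C:6]=[CH:3]Br.C1[CH:1]=[CH:2]1>>O=[C:6]1[C@H:3](Br)[C@H:2]2C[C@@H:1]12`? As drawn, from left to right, this step is a [2+2] cycloaddition of a ketene with an alkene to a cyclobutanone. C3-C2 forms, C6-C1 forms, and no bond breaks: C3-C6 drops to a single bond, and C1-C2 drops to a single bond. What are you looking at in the two molecules? The ketene is a bromoketene: C6 is doubly bonded to the oxygen and to C3, and C3 bears one hydrogen and the bromine. The alkene is cyclopropene: C1 and C2 are doubly bonded, each bears one hydrogen, and a methylene carbon links them in a three-membered ring. And what is new in the product? A four-membered ring of C6, C3, C2 and C1, fused to the three-membered ring, with C6 now a ketone carbon. Counted from the separated molecules: electronic energies, gas phase, geometries from B3LYP-D3(BJ)/def2-SVP throughout. The barrier of this step: 15.5 kcal/mol at M06-2X/def2-TZVP; 15.7 kcal/mol at ωB97M-V/def2-TZVP; the move, +0.2 kcal/mol. The class's own record, 76 steps computed alike: a median move of 0.0 kcal/mol, eight of ten from -0.5 kcal/mol to +0.5 kcal/mol: this step lies inside that span. In the median the class hardly moves, by 0.0 kcal/mol: what matters is the allowance; the barrier at ωB97M-V/def2-TZVP of a next step computed alike is estimated by its barrier at M06-2X/def2-TZVP with the class's median added, give or take 0.5 kcal/mol: it held in eight of ten or more of these steps. For this step the sum of 15.5 kcal/mol and the median is 15.5 kcal/mol; the barrier at ωB97M-V/def2-TZVP is 15.7 kcal/mol, 0.2 kcal/mol away, within the allowance; without the median the distance is 0.2 kcal/mol. This step belongs to the 76 steps counted.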